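The structures would draw the eye to silicon at once. Here is the step as drawn: `CCC/[N:3]=[CH:8]/[CH:1]=[CH:7]\[O:5][SiH:9](C)C>>CCC[N:3](/[CH:8]=[CH:1]\[CH:7]=[O:5])[SiH:9](C)C`.

What is bonded to what on each side? On the left Si9 stands on O5 and carries a hydrogen and two methyl groups. O5 is joined to C7, C7 to C1 by a double bond, C1 to C8, and C8 to N3 by a double bond, and N3 bears the propyl group. On the right Si9 stands on N3, which keeps its propyl group, and the chain reads the other way: N3 to C8 single, C8 to C1 double, C1 to C7 single, C7 to O5 double. So N3-Si9 forms and O5-Si9 breaks. C8-C1 and C7-O5 each rise to a double bond, while N3-C8 and C1-C7 each drop to a single bond.

The step drawn here, read from left to right, is a 1,5-shift of a silyl group from oxygen to nitrogen.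

How high should the barrier be? The forecaster pictured silicon bridging N3 and O5 in a cyclic arrangement with the chain. It reasoned that silicon tolerates a fifth partner readily. The forecaster argued that the imine nitrogen is a reasonable nucleophile toward silicon. It thought that the negative character developing on oxygen would be delocalised into the forming carbonyl, and it judged that both points should ease the barrier. The forecaster expected the bond reorganisation along the chain to be gradual.

Where on the path should the saddle point lie? The forecaster reasoned that the strength of the silicon-oxygen bond would be offset by the conjugation that the product gains, and it concluded that the transition state should be central.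

And the two bonds at silicon? The forecaster expected O5-Si9 to have stretched only modestly from its normal length. It expected N3-Si9 to be still somewhat longer since nitrogen is larger than oxygen.

How high is the barrier, then? What follows is electronic energy with zero-point energy at ωB97M-V/def2-TZVP on geometries from B3LYP-D3(BJ)/def2-SVP in the gas phase wherever nothing else is named, with each barrier counted from the reactant at its lowest located minimum. The balance of the step is a reaction energy of 0.5 kcal/mol in electronic energy with zero-point energy between the separate, relaxed molecules of the two sides at ωB97M-V/def2-TZVP//B3LYP-D3(BJ)/def2-SVP in the gas phase. The climb itself comes out as a 4.2 kcal/mol barrier in electronic energy with zero-point energy above the reactant at its lowest located minimum at ωB97M-V/def2-TZVP//B3LYP-D3(BJ)/def2-SVP in the gas phase. The blind forecast of 21.0 kcal/mol for the barrier in electronic energy with zero-point energy above the reactant at its lowest located minimum at ωB97M-V/def2-TZVP//B3LYP-D3(BJ)/def2-SVP in the gas phase lies 16.8 kcal/mol over the calculated value.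

What does silicon look like at the saddle point? Along the path the oxygen side opens with O5-Si9 measuring 1.71 Å at the reactant end of the path, and the optimised structure of the saddle point has O5-Si9 measuring 1.87 Å at the transition state. The forecast of 1.90 Å for O5-Si9 is 0.03 Å longer than the calculated value and counts as a hit. The nitrogen side of that structure has N3-Si9 measuring 2.06 Å. The forecast of 2.15 Å for N3-Si9 is 0.09 Å longer than the calculated value and counts as a hit. The path ends with N3-Si9 measuring 1.85 Å at the product end of the path.

Which motion carries the atoms across? The saddle point has a single imaginary frequency of 103i cm-1. Of the stretching of the two forming and breaking bonds in the imaginary mode, N3-Si9 makes up 61%.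

How far has each bond come? The bond orders are of Wiberg's kind, in the IAO basis and the charges are IAO charges, at B3LYP-D3(BJ)/def2-SVP. The two bonds at silicon show a bond order of 0.49 for N3-Si9 at the transition state and a bond order of 0.49 for O5-Si9. In the chain, the two bonds on their way to double bonds show a bond order of 1.27 for C8-C1 and a bond order of 1.34 for C7-O5. The two bonds on their way to single bonds show a bond order of 1.61 for N3-C8 and a bond order of 1.49 for C1-C7. N3-Si9 stands at 63% of its change in bond order, while O5-Si9 stands at 38% of its change in bond order. At the transition state, O5-Si9 is less advanced than N3-Si9. On average the two forming and breaking bonds stand at 50% of their change in bond order at the transition state. The step has a synchronicity of 0.76 at the transition state. The blind forecast that the transition state would be central holds: this is a central transition state.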